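How far along its path does the saddle point of the step `CC(=O)[C:9]#[N+:3][O-:2].CC(C)(C)[C:1]#[C:7]C>>CC(=O)[c:9]1[n:3][o:2][c:7](C)[c:1]1C(C)(C)C` lie, and where does that place stand among the steps of its class?

The bonds to be made are C9-C1 and O2-C7, and no bond has to be broken outright. C9-C1 joins the carbon end of the nitrile oxide to one alkyne carbon, and O2-C7 joins its oxygen end to the other. The step drawn here, read from left to right, is a 1,3-dipolar cycloaddition of a nitrile oxide to an alkyne.

The first molecule is the nitrile oxide, a chain of three reacting atoms. C9 is triply bonded to N3, and N3 is singly bonded to O2. N3 carries a formal positive charge and O2 a formal negative charge. On its other side C9 bears an acetyl group, whose carbonyl carbon is bonded directly to this reacting atom. The second molecule is an alkyne, with C1 and C7 joined by the triple bond. C1 bears a tert-butyl group, through the quaternary carbon of that group, and C7 bears a methyl group. None of the reacting atoms carries a hydrogen. The carbonyl group of the acetyl substituent and the tert-butyl group keep their own bonds as drawn.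

The two new bonds link the ends of the chain to the ends of the alkyne. C9 goes to C1, the carbon with the tert-butyl group, and O2 goes to C7, the carbon with the methyl group. The product therefore holds a five-membered ring of C9, N3, O2, C7 and C1, with one oxygen, one nitrogen and three carbons. In that ring O2 is bonded to N3 and C7, and C1 has C9 and C7 as neighbours. The acetyl and tert-butyl groups stand on adjacent ring carbons, and the methyl group stands on the ring carbon next to O2. C9-N3 and C1-C7 are drawn triple on the left and stand as ring bonds on the right. N3-O2 stands in the same ring, and the product as drawn has no formal charges. At the saddle point the reacting atoms form a ring of five atoms.

How far a bond has come means the share that it has made of its change in Wiberg bond order between the path's two ends; energies are electronic, at B3LYP-D3(BJ)/def2-SVP, in the gas phase, counted from the complex of the two partners. The barrier comes to 18.8 kcal/mol, the reaction energy to -71.7 kcal/mol. At the saddle point C9-C1 measures 2.37 Å (bond order 0.24) and O2-C7 measures 2.34 Å (bond order 0.17). On the mean the two forming bonds have come 18% of their way at the saddle point; the 158 steps of its class computed alike show a median of 18%, eight of ten between 16% and 20%: this step lies inside that span. Cut in two at their median reaction energy, -76.0 kcal/mol, these steps part so: the more downhill half has its saddle points at a median of 17%, the other half at 19%: in this class the bonds have come less far at the saddle points of the more downhill steps; this step is of the less downhill half. From class to class: of the 167 classes computed alike, the third whose median reaction energies are the most downhill (-107.9 kcal/mol to -35.0 kcal/mol) has its classes' saddle points at a median of 26%, the middle third 39%, the third at the uphill end (-7.8 kcal/mol to +38.4 kcal/mol) 51%; this step's class, at -76.0 kcal/mol, is of the first third; for related steps textbooks know this direction, the more downhill the earlier the saddle point, as the Hammond postulate. A next step of this step's class has 2 points to allow for around the class's median: eight of ten or more of its steps keep within that; less far the more downhill that next step is.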